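Read `C=[C:5]([CH2:2]N)[CH:3](C)[O:8]N` from the middle outward. C5 is the inner carbon of a terminal alkene and carries two side arms. One arm is C2, a methylene group with an amino group on it. The other arm is C3, a carbon that bears a hydrogen, a methyl group and the oxygen O8, and O8 in turn carries an amino group of its own. The products are `C=[C:5]=[CH:3]C` and `N[O:8][CH2:2]N`. Setting the two sides next to each other shows what has to change. C2-O8 forms. C2-C5 breaks. C3-O8 breaks. C3-C5 rises to a double bond, which gives C5 two double bonds in the product. The four reacting atoms C2, C5, C3 and O8 make a ring of four at the saddle point.

What would one expect from the drawings alone? The forecaster reasoned that a four-membered closed-shell exchange should be costly. It thought that breaking a carbon-carbon bond and building cumulated double bonds would add to the cost. The forecaster argued that polar help should bring the barrier down again. It pictured the amino-bearing oxygen as a fair leaving group, and it pictured C3 as an allylic, methyl-bearing carbon that could tolerate positive charge. The forecaster assumed that the amino group on C2 would ease the handover of C2 to oxygen. The forecaster concluded that the loss of C3-O8 should run ahead of the closing of C2-O8. It expected both distances to be stretched at the saddle point, and it expected C2-O8 to be the somewhat longer of the two.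

Now the geometry. The calculation gives lengths of 2.33 Å for C2-O8 and 2.52 Å for C2-C5 and 2.01 Å for C3-O8 at the transition state. On the breaking carbon-oxygen bond: the forecast of 2.00 Å for C3-O8 was 0.01 Å too short, which counts as a hit. On the forming one: the forecast of 2.05 Å for C2-O8 was 0.28 Å too short.

Distances alone leave open how far each bond has changed, and for that a definition is needed: by bond order is meant the Wiberg bond order in the IAO basis, by charge the IAO charge, at B3LYP-D3(BJ)/def2-SVP on the data set's geometries. The calculation gives a C2-O8 bond order of 0.27 at the transition state and a C3-O8 bond order of 0.35. On how far each has come: C2-O8 has made 29% of its change in bond order, and C3-O8 has made 63% of its change in bond order. On these two bonds: the blind forecast that C3-O8 would be further along than C2-O8 at the transition state holds: C3-O8 is further along than C2-O8 at the transition state. The carbon-carbon bond is the third to ask about: C2-C5 has made 73% of its change in bond order at the transition state. Set against the forming bond, C2-C5 is further along than C2-O8 at the transition state. The bond between the two ring carbons that stay joined shows a C3-C5 bond order of 1.53 at the transition state. Where does the charge sit in this ring? The calculation puts a charge of -0.48 e on O8, next to a charge of -0.01 e on C3 and a charge of -0.07 e on C2. Over the ring as a whole, the three forming and breaking bonds have made 55% of their change in bond order on average, and this is a central transition state.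

Only now the energies, with one convention: unless something else is named, an energy here is an electronic energy at B3LYP-D3/TZVP in the gas phase, and a barrier is counted from the reactant as the data set optimised it on its own. The RGD1 data set reports no path followed from this saddle point at a DFT level; it assigned the saddle point to this reaction with a trained classifier; the energies, at B3LYP-D3/TZVP, are the set's own, and the bond orders and charges are ours, at B3LYP-D3(BJ)/def2-SVP on the set's geometries. For the climb the calculation gives an 88.6 kcal/mol barrier in electronic energy at B3LYP-D3/TZVP in the gas phase (above the reactant as the data set optimised it on its own). On that number: the blind forecast of 46.0 kcal/mol for the barrier in electronic energy at B3LYP-D3/TZVP in the gas phase (above the reactant as the data set optimised it on its own) was 42.6 kcal/mol too low. Comparing the two sides, the calculation gives a 29.3 kcal/mol reaction energy in electronic energy at B3LYP-D3/TZVP in the gas phase (between the molecules of the two sides, each as the data set optimised it on its own). For the way back it gives a reverse barrier of 59.3 kcal/mol in electronic energy at B3LYP-D3/TZVP in the gas phase (above the separate products, each as the data set optimised it on its own).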